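How high is the barrier for this step, and how long are the two forming bonds at its transition state: `[CH:4]#[C:2]c1n(C)c2c(cccc2)n1.c1cc([N:9]=[N+:5]=[N-:3])ccc1OC>>O(c1ccc(cc1)-[n:9]1[n:5][n:3][c:2]([cH:4]1)-c1nc2ccccc2n1C)C`?

On seeing these structures the forecaster thought the main cost would be bending the linear azide and the alkyne and losing conjugation in the azide. The forecaster was given the structures, the bonds that change, the method and what was asked, but no number. The forecaster reasoned that the benzimidazole ring would polarise the alkyne and lower its acceptor orbital. It expected the para-methoxy group to make the azide somewhat richer in electrons. The forecaster argued that this pairing should ease the barrier somewhat. It also expected dispersion attraction between the two ring systems to help at the saddle point.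

For the geometry, the forecaster reasoned that N9 would be the most nucleophilic site of the azide in its highest occupied orbital. It judged C4 to be the electrophilic position of the polarised alkyne. The forecaster concluded that C4-N9 should be the shorter forming bond at the transition state. It expected the bond to the substituted carbon C2 to be the longer one.

Now look at the drawing again. In the reactants C2 and C4 are joined by a triple bond. C4 carries the hydrogen, and C2 carries the benzimidazole ring. The azide chain runs N9, N5, N3, with N9 bonded to the anisyl ring and the methoxy group para to it. N5 is drawn with a positive charge and N3 with a negative one. Two bonds form, C4-N9 and C2-N3, and in the product these atoms stand in one ring.

As drawn, the step is a cycloaddition of an azide to a terminal alkyne that gives the 1,4-triazole.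

Your question has two parts, so take the energy now and the lengths afterwards.

The source of both geometries and energies is OrbMol v2 (a neural network potential). The potential was fitted to ωB97M-V/def2-TZVPD. Energies and geometries both include a correction from a small network trained on related steps at the potential's target DFT level.

Numbers mean gas-phase electronic energy, counted from the isolated molecules.

For this step the computation shows an activation barrier of 18.7 kcal/mol. The blind forecast of 17.0 kcal/mol for the barrier proved 1.7 kcal/mol too low. The balance of the whole step is a -76.0 kcal/mol reaction energy, between the isolated, relaxed molecules of both sides. The barrier is that of one starting conformer.

Now to the geometry. Bond orders (Wiberg) and charges were taken from GFN2-xTB.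

Look at the azide chain: the saddle point shows N9-N5 with a bond order of 1.44 at the transition state and N5-N3 with a bond order of 2.11. The alkyne carbons show C4-C2 with a bond order of 2.54. The two forming bonds carry C4-N9 with a bond order of 0.26 and C2-N3 with a bond order of 0.22. For comparison, the product has C4-N9 of length 1.35 Å at the product end of the path and a C2-N3 distance of 1.36 Å at the product end of the path.

Now come the distances you asked about. The optimised saddle point has C4-N9 of length 2.09 Å. The forecast of 2.10 Å for C4-N9 was 0.01 Å too long. At the other new contact, the one on C2, the same structure has C2-N3 of length 2.22 Å at the saddle. The forecast of 2.22 Å for C2-N3 turned out right to the printed digit.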